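Let us start with what we can put on the board before anyone computes anything. We write the ring as `CC[C:1]1=[CH:5][CH2:3][S:2](=O)(=O)[C@@H:7]1C` for one path and `CC[C:1]1=[CH:5][CH2:3][S:2](=O)(=O)[C@H:7]1C` for the other, and we walk around it. It has five atoms: C1, C5, C3, S2 and C7. C1 carries the ethyl group and holds the ring double bond to C5. C3 is a methylene group bonded to S2, and S2 carries two oxygens. C7 stands between S2 and C1 and bears the methyl group and one hydrogen. The two drawings differ in one thing, the handedness written at C7. They are mirror images, and either enantiomer can take either path.

Now we write out the change. The two paths read `CC[C:1]1=[CH:5][CH2:3][S:2](=O)(=O)[C@@H:7]1C>>CC/[C:1]([CH:5]=[CH2:3])=[CH:7]\C.O=[S:2]=O` and `CC[C:1]1=[CH:5][CH2:3][S:2](=O)(=O)[C@H:7]1C>>CC/[C:1]([CH:5]=[CH2:3])=[CH:7]/C.O=[S:2]=O`. C3-S2 breaks and C7-S2 breaks. Sulfur dioxide leaves, and a chain of four carbons remains. In that chain C3-C5 rises to a double bond, C1-C7 rises to a double bond, and C5-C1 drops to a single bond.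

Both paths share this list of bonds. The fork lies in the geometry of the new double bond. On the E-alkene path, which gives `[CH2:3]=[CH:5]/[C:1](=[CH:7]/C)CC`, the methyl on C7 stands across C1-C7 from the vinyl arm made of C5 and C3. On the Z-alkene path, which gives `C=C/C(=C\C)CC`, it stands on the same side as that arm.

What would we look for from the structures alone? The forecaster pictured C7 turning as the ring opens. The methyl would swing outward on the E-alkene path and inward on the Z-alkene path. The forecaster reasoned that an inward methyl would be pressed toward the inner hydrogen on C3. That contact should raise the barrier of the Z-alkene path. The ethyl on C1 was expected to cancel between the two paths. The forecaster expected that the E-alkene path would have the lower barrier. It judged that the gap would be that of an inward against an outward methyl.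

We fix our terms here: what follows is electronic energy at ωB97M-V/def2-TZVP on geometries from B3LYP-D3(BJ)/def2-SVP in the gas phase wherever nothing else is named, with each barrier counted from the reactant at its lowest located minimum. On the order of the two barriers, the blind forecast that the E-alkene path would have the lower barrier holds: the barrier in electronic energy above the reactant at its lowest located minimum at ωB97M-V/def2-TZVP//B3LYP-D3(BJ)/def2-SVP in the gas phase on the E-alkene path, 33.8 kcal/mol, is lower than that on the Z-alkene path, 39.0 kcal/mol. The blind forecast of 2.5 kcal/mol for the gap by which the E-alkene path would lie below the other, both barriers taken in electronic energy above the reactant at its lowest located minimum at ωB97M-V/def2-TZVP//B3LYP-D3(BJ)/def2-SVP in the gas phase, came out 2.7 kcal/mol too small. Side by side, the barrier in electronic energy above the reactant at its lowest located minimum at ωB97M-V/def2-TZVP//B3LYP-D3(BJ)/def2-SVP in the gas phase of the E-alkene path lies 5.2 kcal/mol below that of the Z-alkene path, and the E-alkene path is favoured over the Z-alkene path, of the paths computed.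

Now we look at the two saddle points themselves, and we need one definition for that: by bond order is meant the Wiberg bond order in the IAO basis, at B3LYP-D3(BJ)/def2-SVP. In the calculation, the transition state is central in both paths. How far have C3-S2 and C7-S2 come at each saddle point? The two paths are about the same in the mean share of their change in bond order that the two breaking bonds have made, the share of its change in bond order that C3-S2 has made, the share of its change in bond order that C7-S2 has made and the synchronicity, all at the transition state.

What about the two ends of each path, the ring against the separated molecules? The reaction energy in electronic energy between the separate, relaxed molecules of the two sides at ωB97M-V/def2-TZVP//B3LYP-D3(BJ)/def2-SVP in the gas phase on the Z-alkene path, 20.7 kcal/mol, and that on the E-alkene path, 19.8 kcal/mol, are about the same.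

We stay with the barriers for one further look, now from the level that supplied the geometries: the barrier in electronic energy above the reactant at its lowest located minimum at B3LYP-D3(BJ)/def2-SVP in the gas phase on the E-alkene path, 19.6 kcal/mol, is lower than that on the Z-alkene path, 23.1 kcal/mol.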